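What barrier belongs to the step `C[C@@:6]12C[C@@H]([N+](=O)[O-])[C@@H:7]([CH:2]=[N:9]1)[N:5]=[N:8]2>>C[C:6]1=[N:9][CH:2]=[CH:7][C@H]([N+](=O)[O-])C1.[N:5]#[N:8]`, and what does it say for a next step of its class? As drawn, from left to right, this step is a retro-Diels-Alder loss of dinitrogen from the bicyclic adduct of an azine and an alkene. In the reactant `C[C@@:6]12C[C@@H]([N+](=O)[O-])[C@@H:7]([CH:2]=[N:9]1)[N:5]=[N:8]2`, a methyl group sits on C6 and a hydrogen on C7. C6 and C7 are the bridgeheads, joined by three bridges of two atoms each. N8 and N5 make up one bridge, doubly bonded as drawn, with N8 on C6 and N5 on C7. N9 and C2 make up the second, also doubly bonded, with N9 on C6 and C2 on C7. The third runs from a methylene on C6 to a carbon on C7 that bears the nitro group, and this places the nitro group next to C7. Any two bridges close a six-membered ring. C6-N8 breaks and N5-C7 breaks, and N5 and N8 leave as `N#N`, with a triple bond between them. The organic product `C[C:6]1=[N:9][CH:2]=[CH:7][C@H]([N+](=O)[O-])C1` is a single six-membered ring with one nitrogen. In it C6-N9 rises to a double bond, C7-C2 rises to a double bond and C2-N9 drops to a single bond. On geometries from B3LYP-D3(BJ)/def2-SVP throughout: electronic energies in the gas phase, with barriers from the reactant at its lowest located minimum. This step's barrier reads 8.4 kcal/mol at M06-2X/def2-TZVP and 9.7 kcal/mol at ωB97M-V/def2-TZVP, a move by +1.3 kcal/mol. Over 376 steps of the class, computed alike, that change has a median of +1.3 kcal/mol; its middle eight tenths run from +1.2 kcal/mol to +1.5 kcal/mol: this step lies inside that span. A next step of this class computed alike: its barrier at M06-2X/def2-TZVP plus the class's median, give or take 0.2 kcal/mol, is what to expect at ωB97M-V/def2-TZVP: it held in eight of ten or more of these steps. Taken as it is, this step's barrier at M06-2X/def2-TZVP misses the one at ωB97M-V/def2-TZVP by 1.3 kcal/mol; once the median is added the distance is 0.0 kcal/mol (the sum: 9.7 kcal/mol): within the allowance. The 376 steps counted include this step.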